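`C[Si:4](C)(C)[C:6](c1cccc(C#N)c1)=[O:5]>>C[Si:4](C)(C)[O:5][C:6]c1cccc(C#N)c1`

`CC(C)[C:6](=[O:5])[Si:4](C)(C)C>>CC(C)[C:6][O:5][Si:4](C)(C)C`

Read from left to right, both reactions drawn here are of one class: each is a 1,2-shift of silicon from carbon to oxygen in an acylsilane.

The single change between the two structures is the group on C6. The 3-cyanophenyl member has a benzene ring there, with a cyano group at the meta position relative to the ring carbon bonded to C6. The isopropyl member has an open-chain group of three carbons there, bonded to C6 through its central carbon. Everything else in the two reactants is the same: C6 is double-bonded to O5 and singly bonded to Si4, and Si4 bears three methyl groups. In both reactions the Si4-O5 bond forms, the Si4-C6 bond breaks, and the C6-O5 bond drops to a single bond. The varied group is therefore attached directly to a reacting atom, C6, the carbon whose bond to silicon is lost. The bond that joins this group to C6 is drawn intact on both sides of each reaction. In the 3-cyanophenyl member, the cyano group stands further off, on the ring and away from the reacting atoms. Each product is a siloxycarbene: C6 has two bonds as drawn, one to O5 and one to the varied group, and O5 links C6 to Si4.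

Two barriers that lie 1.0 kcal/mol or less apart count as too close to call; both members' barriers are counted from the reactant at its lowest located minimum; the kind of energy and the medium stay the same throughout: electronic energy, in the gas phase; both levels are asked on one set of geometries, optimised at B3LYP-D3(BJ)/def2-SVP.

At B3LYP-D3(BJ)/def2-SVP the calculation gives 36.2 kcal/mol for the 3-cyanophenyl member and 37.6 kcal/mol for the isopropyl member, a gap of 1.4 kcal/mol with the 3-cyanophenyl member as the lower.

At ωB97M-V/def2-TZVP, the 3-cyanophenyl member has a barrier of 29.5 kcal/mol and the isopropyl member one of 30.2 kcal/mol, a gap of 0.7 kcal/mol: too close to call.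

With the change of level the 3-cyanophenyl member's barrier moves by -6.7 kcal/mol and the isopropyl member's by -7.4 kcal/mol; with its sign, as the isopropyl member's barrier less the 3-cyanophenyl member's, the gap reads +1.4 kcal/mol and then +0.7 kcal/mol: a move of 0.7 kcal/mol.

For the 98 pairs counted in this class, which 80 reactions make up, 6.8 kcal/mol is the median size of a barrier's move and 0.5 kcal/mol that of a gap's; eight of ten gaps move by 1.0 kcal/mol or less; of the 60 pairs whose gap is called at B3LYP-D3(BJ)/def2-SVP, the order is kept at ωB97M-V/def2-TZVP by 54, turned round by none and too close to call for 6; the count holds this pair too.

For a further pair of this class, the gap at ωB97M-V/def2-TZVP is estimated as the gap at B3LYP-D3(BJ)/def2-SVP, plus or minus 1.0 kcal/mol in eight cases of ten; against a gap's 0.5 kcal/mol, a barrier's own median move is 6.8 kcal/mol: twice as much or more; what is counted is how the change of level carries through a pair, not the error of either level.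

This pair's gap moves by 0.7 kcal/mol, within the 1.0 kcal/mol that eight of ten keep; and the order that is called at B3LYP-D3(BJ)/def2-SVP cannot be called at ωB97M-V/def2-TZVP.

How often such an estimate holds was counted on some computed cases of the class; for further cases it may hold less often.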